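The reaction as drawn is `[CH:2]#[N+:3][NH-:9].COC[CH:8]=[CH2:7]>>COC[C@H:8]1[CH:2]=[N:3][NH:9][CH2:7]1`. As drawn, from left to right, this step is a 1,3-dipolar cycloaddition of a nitrile imine to an alkene. In `[CH:2]#[N+:3][NH-:9]`, C2 is triple-bonded to N3, which bears the positive formal charge, and N9 bears the negative one; one hydrogen sits on C2 and another on N9, with no further substituent at either end. The alkene `COC[CH:8]=[CH2:7]` is allyl methyl ether: C7 is its unsubstituted methylene end, and C8 carries one hydrogen and a methoxymethyl group. The product `COC[C@H:8]1[CH:2]=[N:3][NH:9][CH2:7]1` is a neutral five-membered ring of C2, N3, N9, C7 and C8. New on the product side are the bonds C2-C8 and N9-C7. C2-N3 drops to a double bond, and C8-C7 drops to a single bond. The formal charges on N3 and N9 are gone. C8 becomes a stereocentre, drawn as one enantiomer. Each reaction energy is taken between the separate, relaxed molecules of the two sides; the energies are electronic, in the gas phase; the geometries come from B3LYP-D3(BJ)/def2-SVP and stay the same at both levels. At B3LYP-D3(BJ)/def2-SVP this step's reaction energy is -63.5 kcal/mol; at ωB97M-V/def2-TZVP it is -67.9 kcal/mol; the shift is -4.4 kcal/mol. Among the 323 steps counted for this class, the same change of level shifts the reaction energy by -5.1 kcal/mol in the median, by -6.4 kcal/mol to -2.9 kcal/mol in eight of ten; among those counted, this step lies inside that span. With a further step of this class in hand, take 5.1 kcal/mol off the value at B3LYP-D3(BJ)/def2-SVP, and the result estimates its reaction energy at ωB97M-V/def2-TZVP, usually to within 2.2 kcal/mol (how far the span above reaches from its median); the margin tells how well the one level can stand in for the other in this class, not how accurate either is. Applied to this step, the rule turns -63.5 kcal/mol into -68.6 kcal/mol (less 5.1 kcal/mol); at ωB97M-V/def2-TZVP the calculation gives -67.9 kcal/mol; the difference, 0.7 kcal/mol, is inside the margin.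

How often such an estimate holds was counted on some computed cases of the class; for further cases it may hold less often.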